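`COC(OC)[C:1]1=[CH:8][C@@H:4](C)[N:3]=[N:5][CH2:7]1>>COC(OC)[C:1](/[CH:8]=[CH:4]\C)=[CH2:7].[N:3]#[N:5]`

`C[C@@H:4]1[CH:8]=[C:1](Br)[CH2:7][N:5]=[N:3]1>>C/[CH:4]=[CH:8]\[C:1](Br)=[CH2:7].[N:5]#[N:3]`

The two reactions drawn here belong to one class: read from left to right, each is a retro-Diels-Alder loss of dinitrogen from a 3,6-dihydropyridazine to a diene.

A single group on C1 separates the dimethoxymethyl member, drawn first, from the bromo member, drawn second. In the dimethoxymethyl member C1 carries a carbon with two methoxy groups and one hydrogen; in the bromo member C1 carries a bromine atom. Everything else in the two starting materials is the same: a six-membered ring of C1, C8, C4, N3, N5 and C7, with a carbon-carbon double bond C8-C1, a nitrogen-nitrogen double bond N5-N3, a methylene at C7 and a methyl group on the stereocentre C4. Two bonds break, C4-N3 and C7-N5, and no bond forms between atoms that were apart. N5-N3 rises to a triple bond, C4-C8 rises to a double bond, C1-C7 rises to a double bond, and C8-C1 drops to a single bond. The changed group stands on neither end of a breaking bond: C1 is bonded directly to C7, one end of C7-N5, and keeps its three neighbours, while C4 lies two bonds off through C8. The products are dinitrogen and an open-chain diene: C7 is now a methylene end on C1, and C4-C8 carries the methyl group, drawn on the same side as C1.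

The two barriers have one kind of zero: the reactant at its lowest located minimum; a gap is called only where it is larger than 1.0 kcal/mol; one set of geometries, from the gas phase, serves both media; the barriers are told in electronic energy, all of them at B3LYP-D3(BJ)/def2-SVP.

In the gas phase the calculation gives 13.7 kcal/mol for the dimethoxymethyl member and 12.8 kcal/mol for the bromo member: the two lie 0.9 kcal/mol apart, too close to call.

The barriers in a conductor-like polarizable continuum model of toluene are 15.2 kcal/mol for the dimethoxymethyl member and 13.8 kcal/mol for the bromo member: the two lie 1.4 kcal/mol apart, and the bromo member has the lower barrier.

The change from the gas phase to the conductor-like model of toluene moves the dimethoxymethyl member's barrier by +1.5 kcal/mol and the bromo member's by +1.0 kcal/mol: the gap (the bromo member's barrier less the dimethoxymethyl member's) goes from -0.9 kcal/mol to -1.4 kcal/mol and so moves by 0.5 kcal/mol.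

Over 315 counted pairs, made of 253 reactions of this class, a single barrier moves by a median of 1.1 kcal/mol, the gap of a pair by a median of 0.2 kcal/mol, signs left aside; eight of ten gaps keep within 0.4 kcal/mol; where the gap is called in the gas phase, in 144 pairs, the order holds in the conductor-like model of toluene in 127, turns in none and is too close to call in 17; this pair is among those counted.

With a further pair of the class in view, what the gap is in the gas phase serves as the estimate in the conductor-like model of toluene, and 0.4 kcal/mol is what eight of ten keep within; the barriers themselves move at least twice as far: 1.1 kcal/mol in the median against 0.2 kcal/mol; what is counted is how the change of medium carries through a pair, not the error of the continuum model.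

For this pair the gap's move is 0.5 kcal/mol: beyond the 0.4 kcal/mol of eight in ten; too close to call in the gas phase, the pair's order is called in the conductor-like model of toluene: the bromo member has the lower barrier.

How often such an estimate holds was counted on some computed cases of the class; for further cases it may hold less often.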